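As drawn, both reactants are cyclobutanones, `O=[C:8]1[CH2:9][CH2:7][C@@H:1]1c1ncco1` and `O=[C:8]1[CH2:9][CH2:7][C@H:1]1F`, and they differ in one group alone. That group stands on C1, the ring carbon joined to the carbonyl carbon C8: an oxazol-2-yl ring in one member, a fluorine atom in the other. The step of the oxazol-2-yl member is drawn as `O=[C:8]1[CH2:9][CH2:7][C@@H:1]1c1ncco1>>O=[C:8]=[CH:1]c1ncco1.[CH2:9]=[CH2:7]`. C1-C7 and C9-C8 break, C1-C8 rises to a double bond and C7-C9 rises to a double bond, leaving a ketene and ethylene. The varied group therefore sits directly on a reacting atom, one that gives up a ring bond and gains double-bond character toward C8.

The forecaster reasoned that a group on C1 should bear directly on the barrier, since that carbon would become the end of the ketene. It expected a group that stabilises developing unsaturation at C1 to lower the barrier. The forecaster thought the fluoro group would offer no pi system for delocalisation and would behave much like a weakly perturbed cyclobutanone. The forecaster reasoned that the oxazol-2-yl ring would conjugate with C1 and would delocalise the pi density of the forming ketene double bond. It concluded that the oxazol-2-yl member would have the lower barrier, and that the fluoro member would lie above it by a clear margin.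

What follows is electronic energy at ωB97M-V/def2-TZVP on geometries from B3LYP-D3(BJ)/def2-SVP in the gas phase wherever nothing else is named, with each barrier counted from the reactant at its lowest located minimum. The blind forecast that the oxazol-2-yl member would have the lower barrier holds: the barrier in electronic energy above the reactant at its lowest located minimum at ωB97M-V/def2-TZVP//B3LYP-D3(BJ)/def2-SVP in the gas phase for the oxazol-2-yl member, 53.2 kcal/mol, is lower than that for the fluoro member, 59.8 kcal/mol. In the calculation, the barrier in electronic energy above the reactant at its lowest located minimum at ωB97M-V/def2-TZVP//B3LYP-D3(BJ)/def2-SVP in the gas phase of the oxazol-2-yl member lies 6.6 kcal/mol below that of the fluoro member. The blind forecast of 4.0 kcal/mol for the gap by which the oxazol-2-yl member would lie below the other, both barriers taken in electronic energy above the reactant at its lowest located minimum at ωB97M-V/def2-TZVP//B3LYP-D3(BJ)/def2-SVP in the gas phase, came out 2.6 kcal/mol too small. Beside them comes a second pair: the barrier in electronic energy above the reactant at its lowest located minimum at B3LYP-D3(BJ)/def2-SVP in the gas phase for the fluoro member, 53.4 kcal/mol, is higher than that for the oxazol-2-yl member, 44.9 kcal/mol.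

The transition states come next. By bond order is meant the Wiberg bond order in the IAO basis, by charge the IAO charge, at B3LYP-D3(BJ)/def2-SVP. The group stands on C1, and the question for each member is how C1-C7 stands beside C9-C8, the other breaking bond. C1-C7 is further along than C9-C8 at the transition state of the fluoro member, and at the transition state of the oxazol-2-yl member, C9-C8 is less advanced than C1-C7. How far have the two bonds come? The mean share of their change in bond order that the two breaking bonds have made at the transition state of the fluoro member, 54%, is larger than that at the transition state of the oxazol-2-yl member, 47%. How evenly do they change? The synchronicity at the transition state of the fluoro member, 0.66, is larger than that at the transition state of the oxazol-2-yl member, 0.52. Along the path, the transition state is central in both members. Each path ends at a ketene and ethylene, and the reaction energy in electronic energy between the separate, relaxed molecules of the two sides at ωB97M-V/def2-TZVP//B3LYP-D3(BJ)/def2-SVP in the gas phase for the oxazol-2-yl member, 27.7 kcal/mol, is lower than that for the fluoro member, 44.0 kcal/mol.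

Four reacting carbons remain to be compared by charge. The carbon that bears the group comes first: the charge on C1 at the transition state of the oxazol-2-yl member, -0.26 e, is more negative than that at the transition state of the fluoro member, 0.04 e. At the two methylene carbons, the charge on C7 at the transition state of the oxazol-2-yl member, -0.14 e, is more positive than that at the transition state of the fluoro member, -0.17 e, and the charge on C9 at the transition state of the fluoro member, -0.27 e, and that at the transition state of the oxazol-2-yl member, -0.29 e, are about the same. At the carbonyl carbon, the charge on C8 at the transition state of the fluoro member, 0.29 e, is more negative than that at the transition state of the oxazol-2-yl member, 0.35 e.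

Does the charge on C8 at the transition state go along with the barrier in this pair?

In this pair the lower barrier in electronic energy above the reactant at its lowest located minimum at ωB97M-V/def2-TZVP//B3LYP-D3(BJ)/def2-SVP in the gas phase goes with the more positive charge on C8 at the transition state.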